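Bonds to make and break in `Fc1ccccc1[C:4]#[N+:2][S-:3].c1cc([C:5]#[CH:9])co1>>Fc1ccccc1-[c:4]1[n:2][s:3][c:5](-c2ccoc2)[cH:9]1`: C4-C9 and S3-C5 have to be made, and the triple bonds C4-N2 and C9-C5 have to give way to ring bonds. As drawn, from left to right, this step is a 1,3-dipolar cycloaddition of a nitrile sulfide to an alkyne.

Left side, molecule one: the nitrile sulfide, a three-atom chain running C4, N2, S3, with a formal plus charge on N2 and a formal minus charge on S3. C4 carries a phenyl ring that has fluorine on the ring carbon ortho to the attachment. Left side, molecule two: a furan with an ethynyl group on its beta carbon. C5 is the alkyne carbon bonded to the furan ring, and C9 is the terminal alkyne carbon, carrying one hydrogen.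

Right side: one molecule, an isothiazole, which is a five-membered ring of three carbons, one nitrogen and one sulfur, with no formal charges. Its ring runs C4, N2, S3, C5, C9 and back to C4. Note the pairing at the new bonds: C4-C9 joins the carbon bearing the fluorophenyl group to the carbon bearing hydrogen, and S3-C5 joins the sulfur end of the nitrile sulfide to the carbon bearing the furan ring. Sulfur and nitrogen end up adjacent in the ring, with the furan-bearing carbon on the sulfur side and the fluorophenyl-bearing carbon on the nitrogen side.

One set of geometries, optimised at B3LYP-D3(BJ)/def2-SVP, serves both levels; all energies are electronic energies in the gas phase; a reaction energy is the difference between the separate, relaxed molecules of the two sides. From M06-2X/def2-TZVP to ωB97M-V/def2-TZVP this step's reaction energy goes from -80.6 kcal/mol to -87.3 kcal/mol: the reaction energy shifts by -6.7 kcal/mol. Within the class, over 396 counted steps, shifts run from -7.8 kcal/mol to -5.9 kcal/mol in eight cases of ten, with a median of -6.8 kcal/mol; this step is among those counted and lies inside that span. On a further step of the class, take 6.8 kcal/mol off its reaction energy at M06-2X/def2-TZVP to estimate the one at ωB97M-V/def2-TZVP, give or take 1.0 kcal/mol (how far that span reaches from its median); it is the shift's spread that the margin measures: how near either level comes to the true value is another matter. For this step the rule yields -80.6 kcal/mol less 6.8 kcal/mol, that is -87.4 kcal/mol; the value computed at ωB97M-V/def2-TZVP is -87.3 kcal/mol; the two values lie 0.1 kcal/mol apart, inside the margin.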